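The question: which bonds have to be made and broken in `C=CC[N+:9](=[CH2:7])[O-:5].C=CC[CH:4]=[CH2:8]>>C=CC[N:9]1[CH2:7][CH2:8][C@H:4](CC=C)[O:5]1`, and what does the barrier of this step come to in two kinds of calculation?

As drawn, from left to right, this step is a 1,3-dipolar cycloaddition of a nitrone to an alkene.

Two bonds have to be made, C7-C8 and O5-C4, and none of the drawn bonds breaks. C7-N9 drops to a single bond, and C8-C4 drops to a single bond. The nitrone `C=CC[N+:9](=[CH2:7])[O-:5]` supplies three reacting atoms in a row: the methylene carbon C7, the nitrogen N9 and the oxygen O5. As drawn, C7 bears two hydrogens and is doubly bonded to N9. N9 carries the positive formal charge and an allyl group. O5 carries the negative formal charge and is singly bonded to N9. The alkene `C=CC[CH:4]=[CH2:8]` supplies two reacting atoms: C8, a methylene end, and C4, which bears one hydrogen and a second allyl group. The terminal double bonds of the two allyl groups take no part in the step and stand unchanged in the product. The methylene end C8 bonds to the carbon C7, and the substituted carbon C4 bonds to the oxygen O5. The transition state is exo, and at this saddle point the reacting atoms N9, C7, C8, C4 and O5 form a ring of five atoms. The product `C=CC[C@H:4]1[CH2:8][CH2:7][N:9](CC=C)[O:5]1` holds a new ring, closed by C7-C8 and O5-C4, and both formal charges are gone. N9 is now a neutral nitrogen that keeps its allyl group, and C4 is a stereocentre, drawn as one configuration, that bears the other allyl group.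

Both barriers are electronic energies in the gas phase, counted from the separated molecules, on geometries from B3LYP-D3(BJ)/def2-SVP.

This step's barrier is 5.5 kcal/mol at B3LYP-D3(BJ)/def2-SVP and 10.1 kcal/mol at B3LYP-D3(BJ)/def2-TZVP: it moves by +4.6 kcal/mol.

The class's own record, 299 steps computed alike: a median move of +5.5 kcal/mol, eight of ten from +4.3 kcal/mol to +6.6 kcal/mol: this step lies inside that span.

A next step of this class computed alike: its barrier at B3LYP-D3(BJ)/def2-SVP plus the class's median, give or take 1.2 kcal/mol, is what to expect at B3LYP-D3(BJ)/def2-TZVP: it held in eight of ten or more of these steps.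

Tried on this step: 11.0 kcal/mol expected, 10.1 kcal/mol found at B3LYP-D3(BJ)/def2-TZVP: off by 0.9 kcal/mol, inside the allowance.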